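`C[N+:6](=[CH2:7])[C-:5](C(F)(F)F)[C:1](C1CCC1)=[O:9]>>C[N:6]1[CH2:7][O:9][C:1](C2CCC2)=[C:5]1C(F)(F)F`

`CCC[C:1]([C-:5](C(F)(F)F)[N+:6](C)=[CH2:7])=[O:9]>>CCC[C:1]1=[C:5](C(F)(F)F)[N:6](C)[CH2:7][O:9]1`

One class holds both reactions shown: taken from left to right as drawn, either one is a ring closure of an acyl azomethine ylide to a 4-oxazoline.

Both the cyclobutyl member and the propyl member share one chain of reacting atoms, C7, N6, C5, C1 and O9, with a methyl group on N6 and a trifluoromethyl group on C5. On the left-hand side of each reaction this chain is open. N6 carries a formal positive charge and is double-bonded to the methylene carbon C7; C5 carries a formal negative charge and is bonded to N6 and to the carbonyl carbon C1, whose double bond runs to O9. The right-hand side of each reaction is a neutral molecule with a five-membered ring that holds one oxygen and one nitrogen. The new bond is C7-O9, which closes that ring. C5-C1 rises to a double bond, N6-C7 drops to a single bond, and C1-O9 drops to a single bond. The one group changed is the group on C1. The cyclobutyl member carries a ring of four carbons there, the propyl member an open chain of three carbons. On the left-hand side this group stands directly on the carbonyl carbon C1; on the right-hand side it stands directly on C1 as a member of the new ring, next to O9 and C5.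

The reaction energies compared come from the single level B3LYP-D3(BJ)/def2-SVP, for the gas phase; lower means more negative or less positive, and a lower member is named only where the two differ by more than 1.0 kcal/mol; right-hand side less left-hand side, taken between the reactant and the product, each at its lowest located minimum: that is either member's reaction energy; neither kind of energy has structures of its own: structures and harmonic frequencies are those of B3LYP-D3(BJ)/def2-SVP; a molecule's zero-point-corrected energy takes in, beside the electronic energy, the energy that its harmonic vibrations keep at absolute zero.

In electronic energy, -10.6 kcal/mol is computed as the reaction energy of the cyclobutyl member, -11.6 kcal/mol as that of the propyl member; neither is named as the lower, since 1.0 kcal/mol is too close to call.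

For the reaction energy in the zero-point-corrected energy the calculation returns -9.3 kcal/mol for the cyclobutyl member and -10.5 kcal/mol for the propyl member, so that the propyl member lies 1.2 kcal/mol lower.

On paper, the propyl member's reaction forwards and the cyclobutyl member's backwards add up to an exchange, whose energy is the propyl member's reaction energy less the cyclobutyl member's.

The cyclobutyl member's reaction energy shifts by +1.3 kcal/mol between electronic energy and the zero-point-corrected energy; the propyl member's shifts by +1.1 kcal/mol; with its sign, the difference is -1.0 kcal/mol before and -1.2 kcal/mol after the change, 0.2 kcal/mol apart.

From 33 reactions of this class 30 pairs were formed and counted: signs aside, the median is 1.1 kcal/mol for a reaction energy's shift and 0.1 kcal/mol for a difference's change, and 0.2 kcal/mol bounds the change in eight pairs out of ten; 23 pairs can be ranked in electronic energy, and in the zero-point-corrected energy the ranking is unchanged in 23, reversed in none and lost, as too close, in none; this pair was itself counted for the class.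

Looking ahead to the next pair of this class, take the difference in the zero-point-corrected energy to be its value in electronic energy: within 0.2 kcal/mol of that value eight times out of ten; the lower member stays the lower in 23 of 23 pairs that can be ranked; a difference changes by 0.1 kcal/mol in the median, a reaction energy on its own shifts by 1.1 kcal/mol: at least twice as much; whether the harmonic treatment is right in itself, these counts do not say.

In this pair the difference changes by 0.2 kcal/mol, within the rule's 0.2 kcal/mol; and a ranking is possible in the zero-point-corrected energy (the propyl member lower) but not in electronic energy.

How often such an estimate holds was counted on some computed cases of the class; for further cases it may hold less often.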